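A: Both molecules are four-membered rings, drawn as `C[C@@H:5]1[CH2:1][C:2](=O)[NH:3]1` and `O=[C:2]1[CH2:1][C@@H:5](O)[NH:3]1`. Going round the ring, C1 is a methylene carbon, C2 the carbonyl carbon, N3 the ring nitrogen and C5 the carbon that bears the varied group. The methyl member has a methyl group on C5, and the hydroxy member has a hydroxy group there.

B: Is C5 a bystander, or does it react?

A: It reacts. C1-C2 breaks and C5-N3 breaks, while C5-C1 and N3-C2 each rise to a double bond. The products are `N=C=O` with `C=CC` or `C=CO`. The varied group sits directly on an atom that loses a bond.

B: What would one expect from the structures alone?

A: The forecaster reasoned that C5-N3 would be the more advanced bond and that positive charge would build on C5. A lone pair on the hydroxy oxygen should help that carbon strongly, while a methyl group should offer weaker help. The forecaster thought the conjugated enol product would add some further assistance. The forecaster concluded that the hydroxy member would have the lower barrier, and it guessed a definite size for the gap.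

B: And the barriers?

A: Unless something else is named, an energy here is an electronic energy at ωB97M-V/def2-TZVP on geometries from B3LYP-D3(BJ)/def2-SVP in the gas phase, and a barrier is counted from the minimum at the reactant end of the path. The blind forecast that the hydroxy member would have the lower barrier holds: the barrier in electronic energy above the minimum at the reactant end of the path at ωB97M-V/def2-TZVP//B3LYP-D3(BJ)/def2-SVP in the gas phase for the hydroxy member, 45.0 kcal/mol, is lower than that for the methyl member, 52.1 kcal/mol. On the size of the gap, the blind forecast of 4.0 kcal/mol for the gap by which the hydroxy member would lie below the other, both barriers taken in electronic energy above the minimum at the reactant end of the path at ωB97M-V/def2-TZVP//B3LYP-D3(BJ)/def2-SVP in the gas phase, came out 3.1 kcal/mol too small.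

B: Give me that gap directly.

A: In the calculation, the barrier in electronic energy above the minimum at the reactant end of the path at ωB97M-V/def2-TZVP//B3LYP-D3(BJ)/def2-SVP in the gas phase of the hydroxy member lies 7.1 kcal/mol below that of the methyl member.

B: Now the transition states. The group sits on C5. What is the length of C5-N3 in each member?

A: By bond order is meant the Wiberg bond order in the IAO basis, by charge the IAO charge, at B3LYP-D3(BJ)/def2-SVP. For this bond, C5-N3 at the transition state of the hydroxy member, 2.39 Å, is longer than that bond at the transition state of the methyl member, 2.28 Å.

B: And C1-C2, the other bond that breaks?

A: C1-C2 at the transition state of the hydroxy member, 1.69 Å, is shorter than that bond at the transition state of the methyl member, 1.85 Å.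

B: Within each member, how do the two breaking bonds stand against each other?

A: At the transition state of the methyl member, C1-C2 is less advanced than C5-N3, and C5-N3 is further along than C1-C2 at the transition state of the hydroxy member.

B: Where does each saddle point lie along its path?

A: The transition state of the methyl member is late, and the transition state of the hydroxy member is central.

B: What charges sit on the four ring atoms?

A: Taking the atoms of the C5-N3 bond, the charge on C5 at the transition state of the methyl member, 0.09 e, is more negative than that at the transition state of the hydroxy member, 0.27 e, and the charge on N3 at the transition state of the hydroxy member, -0.64 e, is more negative than that at the transition state of the methyl member, -0.60 e. Turning to the atoms of the C1-C2 bond, the charge on C1 at the transition state of the methyl member, -0.35 e, and that at the transition state of the hydroxy member, -0.36 e, are about the same, while the charge on C2 at the transition state of the methyl member, 0.46 e, is more positive than that at the transition state of the hydroxy member, 0.42 e.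

B: Where does each step end?

A: Computed for the whole step, the reaction energy in electronic energy between the minima at the two ends of the path at ωB97M-V/def2-TZVP//B3LYP-D3(BJ)/def2-SVP in the gas phase for the methyl member, 12.4 kcal/mol, is higher than that for the hydroxy member, 10.4 kcal/mol.

B: Does the C1-C2 distance at the transition state go along with the barrier here?

A: In this pair the lower barrier in electronic energy above the minimum at the reactant end of the path at ωB97M-V/def2-TZVP//B3LYP-D3(BJ)/def2-SVP in the gas phase goes with the shorter C1-C2 distance at the transition state.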